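`C[C:4](C/[CH:5]=[CH:6]\C)=[C:2]=O`

What does it take to make the C4-C5 and C6-C2 bonds in `C[C:4](C/[CH:5]=[CH:6]\C)=[C:2]=O>>C[C:4]12C[CH:5]1[CH:6](C)[C:2]2=O`, and how far does its barrier depend on the calculation behind it?

Sorted by what happens to the bonds, this step stands with steps that start from one molecule, from a public data set, recomputed alike, in which likewise two carbon-carbon bonds form and two carbon-carbon double bonds become single bonds. In the steps of one class the same bonds change and the same ones share an atom; the members have at most 9 non-hydrogen atoms.

Take the bonds by their labels. C4-C5 and C6-C2 are the two new bonds, and each joins atoms of one molecule. C4-C2 drops to a single bond, and C5-C6 drops to a single bond. The starting molecule is a ketene: C2 carries the oxygen by a double bond and is doubly bonded to C4 as well. C4 bears a methyl group and a methylene group, and that methylene group links it to C5. C5 and C6 are the two ends of a carbon-carbon double bond drawn cis, each with one hydrogen, and C6 bears the other methyl group. The chain between the two units is that one methylene carbon, so C4 and C5 stand one atom apart.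

The product is bicyclic. C4-C5 closes a three-membered ring with the methylene carbon, C6-C2 completes a four-membered ketone ring of C4, C5, C6 and C2, and the two rings share C4-C5. C4 is now a quaternary carbon, and C6 carries its methyl group right beside the ketone carbon C2.

The geometries come from B3LYP-D3(BJ)/def2-SVP; the barriers, electronic energies in the gas phase, count from the minimum at the reactant end of the path. This step's barrier reads 30.9 kcal/mol at M06-2X/def2-TZVP and 29.8 kcal/mol at ωB97M-V/def2-TZVP, a move by -1.1 kcal/mol. In its class, 53 steps computed alike, the same change comes to -0.8 kcal/mol in the median and to between -2.1 kcal/mol and +1.3 kcal/mol in eight of ten: this step lies inside that span. The class's median move, -0.8 kcal/mol, is smaller than the allowance, so it is the allowance that counts; what carries over to a next step computed alike is the barrier at M06-2X/def2-TZVP plus the class's median, with an allowance of 2.1 kcal/mol, as an estimate of the barrier at ωB97M-V/def2-TZVP: in the class itself that held for eight of ten or more of the steps. Taken as it is, this step's barrier at M06-2X/def2-TZVP misses the one at ωB97M-V/def2-TZVP by 1.1 kcal/mol; the class's median added gives a sum of 30.1 kcal/mol, 0.3 kcal/mol away: within the allowance. This step is itself among the 53 steps counted.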